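One partner, `[CH:9]#[N+:1][CH2-:7]`, has almost bare reacting carbons: C9 bears one hydrogen, C7 is a methylene end with two hydrogens, and neither carbon holds any other group. Between them stands N1, drawn with a formal positive charge, while the formal negative charge sits on C7. The chain is drawn with a carbon-nitrogen triple bond at its C9 end.

The other partner, `O=C(C1CC1)[CH:2]=[CH2:6]`, is vinyl cyclopropyl ketone. Its terminal carbon C6 has two hydrogens and nothing else. C2, the inner vinyl carbon, has one hydrogen and the carbonyl group attached directly, and the carbonyl carbon in turn carries the cyclopropyl group. That group is a three-membered carbon ring.

The reaction joins the two ends of the three-atom chain to the two vinyl carbons. The new bond C9-C6 forms between the end of the chain with one hydrogen and the vinyl terminus. The new bond C7-C2 forms in the same step, between the methylene end and the carbon that holds the ketone. C6-C2 drops to a single bond. Two bonds form and none breaks.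

The product, `O=C(C1CC1)[C@H:2]1[CH2:6][CH:9]=[N:1][CH2:7]1`, is a five-membered ring of four carbons and one nitrogen, with one carbon-nitrogen double bond. Going round the ring from the carbon with the ketone, the atoms run C2, C7, N1, C9, C6. C2 keeps its hydrogen and the carbonyl group, and it is the one stereocentre drawn. The cyclopropyl group stays on the carbonyl carbon, outside the new ring. C7 and C6 are now ring methylene groups, and C9 keeps its one hydrogen. N1 has no hydrogen and carries the ring's double bond on its C9 side. The product is drawn with no formal charges. In the transition state, the ketone's carbonyl group is s-cis to the reacting C6-C2 double bond.

For this reaction's class there is a card, counted over 30 reactions that we computed ourselves; as drawn, each is a 1,3-dipolar cycloaddition of a nitrile ylide to an alkene, and each has a path that joins its two ends; all of them are computed here along the path that bonds the substituted carbon of the alkene to the ylide carbon of the dipole, and pair a nitrile ylide with a 1,1-disubstituted alkene or a monosubstituted alkene. At ωB97M-V/def2-TZVP//B3LYP-D3(BJ)/def2-SVP in the gas phase, all energies are electronic; a barrier counts from the separated molecules. The card's median barrier is 5.5 kcal/mol, and eight of ten of its barriers lie between -1.1 kcal/mol and 11.5 kcal/mol. With each member left out in turn, the median of the others misses its barrier by 4.8 kcal/mol on the mean and comes within two kcal/mol for 17% of them. The card's estimate for this reaction, made without it, comes to 6.0 kcal/mol. Its calculated barrier is -1.1 kcal/mol. That lies at the lower edge of the span of the card's middle eight tenths. The estimate came out 7.1 kcal/mol too high, a miss larger than the card's mean error of 4.8 kcal/mol. At the saddle point, C9-C6: between 2.30 Å and 2.39 Å in eight of ten of the card's reactions, 2.34 Å by the card's estimate, 2.32 Å in the calculation; C7-C2: between 2.47 Å and 2.79 Å in eight of ten of the card's reactions, 2.57 Å by the card's estimate, 2.78 Å in the calculation. Judged by how far the bond changes have come, the transition state is early.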